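Start with what the drawing holds: `C[C:2]1=[CH:5]C[CH:6]=[CH:9]1.C1COC([CH:1]=[O:8])O1>>C[C:2]1=[CH:9][C@@H:6]2C[C@H:5]1[C@@H:1](C1OCCO1)[O:8]2`. A methyl group sits on C2, right next to C5, while C5, C6 and C9 each carry one hydrogen. The first molecule is a ring of five atoms, and a methylene carbon links C5 to C6. In the second molecule, C1 carries one hydrogen, the oxygen O8 and a dioxolane ring.

What has to change? C5-C1 and C6-O8 form as new bonds. C1-O8 drops to a single bond, C5-C2 and C9-C6 drop to single bonds, and C2-C9 rises to a double bond.

As drawn, from left to right, this step is a hetero-Diels-Alder reaction of a diene with a heterodienophile.

What could be foreseen from the drawing alone? The forecaster reasoned that the ring would keep the diene in its reactive shape. It thought a carbonyl group a poor partner for a diene. The forecaster argued that the acetal group on C1 would withdraw only mildly. With no strong activator present, the barrier should stand above that of a cyclopentadiene adding to an activated alkene. For the overall energy, the forecaster reasoned that trading pi bonds for sigma bonds would be favourable. It expected the strong carbon-oxygen pi bond and the bridged skeleton to take back part of that gain. The net change should be downhill, but it should be less so than for an all-carbon cycloaddition.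

A sceptic now asks how high the saddle point stands, and on what terms. Here the level is ωB97M-V/def2-TZVP//B3LYP-D3(BJ)/def2-SVP in the gas phase, energies are told in electronic energy and a barrier is measured from the separated molecules, save where something else is named. On those terms the calculation finds a barrier that comes to 13.4 kcal/mol in electronic energy above the separated molecules at ωB97M-V/def2-TZVP//B3LYP-D3(BJ)/def2-SVP in the gas phase.

The blind forecast of 26.0 kcal/mol for the barrier in electronic energy above the separated molecules at ωB97M-V/def2-TZVP//B3LYP-D3(BJ)/def2-SVP in the gas phase lies 12.6 kcal/mol over the calculated value.

Is that zero the only one worth asking about? The two partners also form a complex at the start of the path, and the saddle point carries a barrier that comes to 19.6 kcal/mol in electronic energy above the complex of the two partners at ωB97M-V/def2-TZVP//B3LYP-D3(BJ)/def2-SVP in the gas phase. How far apart do the two zeros lie? Counted from the complex of the two partners the barrier in electronic energy at B3LYP-D3(BJ)/def2-SVP in the gas phase is 8.4 kcal/mol higher than counted from the separated molecules. One caution: in a basis of this size each partner borrows the other's basis functions once the two are close, which lowers the complex and the transition state by a few kcal/mol against the separated molecules (basis-set superposition).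

Next question: how much does the number depend on the method, with the geometries left alone? The barrier in electronic energy above the separated molecules in the gas phase, always with the saddle point and the minima on both sides as optimised at B3LYP-D3(BJ)/def2-SVP, comes to 8.4 kcal/mol at B3LYP-D3(BJ)/def2-SVP, 10.2 kcal/mol at M06-2X/6-31G(d), 13.4 kcal/mol at ωB97X-D/6-311+G(d,p), 11.1 kcal/mol at ωB97X-D/def2-SVP and 13.4 kcal/mol at ωB97M-V/def2-TZVP. Each shift can be checked on its own. Going from B3LYP-D3(BJ)/def2-SVP to M06-2X/6-31G(d)//B3LYP-D3(BJ)/def2-SVP, in electronic energy in the gas phase, raises the barrier, counted from the separated molecules, by 1.8 kcal/mol. Going from B3LYP-D3(BJ)/def2-SVP to ωB97X-D/def2-SVP//B3LYP-D3(BJ)/def2-SVP, in electronic energy in the gas phase, raises the barrier, counted from the separated molecules, by 2.7 kcal/mol. A last check remains: going from B3LYP-D3(BJ)/def2-SVP to ωB97X-D/6-311+G(d,p)//B3LYP-D3(BJ)/def2-SVP, in electronic energy in the gas phase, raises the barrier, counted from the separated molecules, by 5.0 kcal/mol.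

Where does the step lead? The path ends on a reaction energy of -11.6 kcal/mol in electronic energy between the minima at the two ends of the path at ωB97M-V/def2-TZVP//B3LYP-D3(BJ)/def2-SVP in the gas phase. The geometry's own method has a reaction energy of -8.5 kcal/mol in electronic energy between the minima at the two ends of the path at B3LYP-D3(BJ)/def2-SVP in the gas phase. The step also shows a reaction energy of -17.8 kcal/mol in electronic energy between the separate, relaxed molecules of the two sides at ωB97M-V/def2-TZVP//B3LYP-D3(BJ)/def2-SVP in the gas phase.

The blind forecast of -12.0 kcal/mol for the reaction energy in electronic energy between the separate, relaxed molecules of the two sides at ωB97M-V/def2-TZVP//B3LYP-D3(BJ)/def2-SVP in the gas phase lies 5.8 kcal/mol over the calculated value. The path computed for this step runs through the exo saddle point, though the endo one is lower in energy.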